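Take the bonds that change in `N#CC[C:5]1=[C:7](Cl)[CH2:2][N:1]=[N:4][CH2:3]1>>N#CC[C:5]([C:7](Cl)=[CH2:2])=[CH2:3].[N:1]#[N:4]`: C2-N1 and C3-N4 break, C2-C7 and C5-C3 each rise to a double bond, C7-C5 drops to a single bond, and N4-N1 rises to a triple bond. Read the left side with me. You see a six-membered ring of C5, C7, C2, N1, N4 and C3, with a chlorine on C7 and a cyanomethyl group on C5. On the right side, the four carbons C2, C7, C5 and C3 form an open chain, and beside it stands dinitrogen. The step drawn here, read from left to right, is a retro-Diels-Alder loss of dinitrogen from a 3,6-dihydropyridazine to a diene.

So what is open? How high is the barrier on this path, and how far does that number differ from one level to the next? Start with where the structures come from. The saddle point and the minima on both sides were optimised at B3LYP-D3(BJ)/def2-SVP, and each further level is a single point on those geometries.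

One convention comes in here: what follows is electronic energy at B3LYP-D3(BJ)/def2-SVP in the gas phase wherever nothing else is named, with each barrier counted from the reactant at its lowest located minimum. What does the saddle point cost at the geometry's own level? The calculation finds a barrier in electronic energy above the reactant at its lowest located minimum at B3LYP-D3(BJ)/def2-SVP in the gas phase that comes to 11.3 kcal/mol.

Now take the other levels, one functional after another and one basis set after another. The first single point brings a barrier in electronic energy above the reactant at its lowest located minimum at M06-2X/6-31G(d)//B3LYP-D3(BJ)/def2-SVP in the gas phase that comes to 14.0 kcal/mol. The second returns a barrier in electronic energy above the reactant at its lowest located minimum at M06-2X/def2-TZVP//B3LYP-D3(BJ)/def2-SVP in the gas phase that comes to 13.3 kcal/mol. The third leaves you with a barrier in electronic energy above the reactant at its lowest located minimum at PBE0-D3(BJ)/def2-TZVP//B3LYP-D3(BJ)/def2-SVP in the gas phase that comes to 14.1 kcal/mol.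

What about the two sides of the arrow? The geometry's own level gives a -30.3 kcal/mol reaction energy in electronic energy between the separate, relaxed molecules of the two sides at B3LYP-D3(BJ)/def2-SVP in the gas phase. The first single point gives a -31.0 kcal/mol reaction energy in electronic energy between the separate, relaxed molecules of the two sides at M06-2X/6-31G(d)//B3LYP-D3(BJ)/def2-SVP in the gas phase. The second gives a -37.3 kcal/mol reaction energy in electronic energy between the separate, relaxed molecules of the two sides at M06-2X/def2-TZVP//B3LYP-D3(BJ)/def2-SVP in the gas phase. The third gives a -26.7 kcal/mol reaction energy in electronic energy between the separate, relaxed molecules of the two sides at PBE0-D3(BJ)/def2-TZVP//B3LYP-D3(BJ)/def2-SVP in the gas phase.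

Back to the saddle point, and now you set each level against the geometry's own, in the same order. Going from B3LYP-D3(BJ)/def2-SVP to M06-2X/6-31G(d)//B3LYP-D3(BJ)/def2-SVP, in electronic energy in the gas phase, raises the barrier, counted from the reactant at its lowest located minimum, by 2.7 kcal/mol. Next, going from B3LYP-D3(BJ)/def2-SVP to M06-2X/def2-TZVP//B3LYP-D3(BJ)/def2-SVP, in electronic energy in the gas phase, raises the barrier, counted from the reactant at its lowest located minimum, by 2.0 kcal/mol. Finally, going from B3LYP-D3(BJ)/def2-SVP to PBE0-D3(BJ)/def2-TZVP//B3LYP-D3(BJ)/def2-SVP, in electronic energy in the gas phase, raises the barrier, counted from the reactant at its lowest located minimum, by 2.8 kcal/mol.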